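Which bonds are made and broken, named by atom label, in `C[C@H:5](C1CCC1)[OH:4].C/[CH:7]=[N:3]/C>>C[C:5](C1CCC1)=[O:4].C[CH2:7][NH:3]C`? As drawn, from left to right, this step is an uncatalysed transfer of two hydrogens from an alcohol to an imine. Two bonds form, H5-C7 and H4-N3, and two break, H5-C5 and O4-H4. H5 and H4 start on the bonded pair C5 and O4 and end on the bonded pair C7 and N3. In the alcohol `C[C@@H:5]([OH:4])C1CCC1`, C5 carries four different groups: a methyl group, a cyclobutyl ring, the oxygen O4 and H5, and the drawing fixes its configuration. O4 carries H4. The imine `C/[CH:7]=[N:3]/C` has a double bond between C7 and N3, with a methyl group on each of these atoms, trans as drawn, and a hydrogen on C7. In the ketone `C[C:5](=[O:4])C1CCC1`, C5-O4 rises to a double bond, and C5, with the methyl group and the cyclobutyl ring beside O4, is no longer a stereocentre. In the amine `C[CH2:7][NH:3]C`, C7-N3 drops to a single bond, C7 is the methylene carbon of an ethyl group, and N3 bears the former H4, that ethyl group and its methyl group.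

The structures are the gas-phase ones throughout, and a solvent model is laid on them in single-point calculations; barriers are told in electronic energy, at B3LYP-D3(BJ)/def2-SVP; the zero of every barrier is the separated molecules. The barrier of this step is 18.5 kcal/mol in the gas phase, 19.9 kcal/mol in a conductor-like polarizable continuum model of acetonitrile: the change of medium shifts the barrier by +1.4 kcal/mol. Across the 167 steps counted in this class, the shift of the barrier has +1.3 kcal/mol as its median and +0.6 kcal/mol to +1.9 kcal/mol as the span of eight in ten; this step, itself counted, lies within that span. For a further step that belongs to this class, the barrier in the conductor-like model of acetonitrile is estimated as the one in the gas phase plus 1.3 kcal/mol, in most cases within 0.7 kcal/mol, the span's greatest distance from the median; the margin takes up the spread of the shift: how near a continuum model comes to a real solvent is another matter; with 0.7 kcal/mol of margin on 1.3 kcal/mol, eight cases of ten share the sign of the shift, while its size runs from +0.6 kcal/mol to +1.9 kcal/mol. For the step at hand, 18.5 kcal/mol plus 1.3 kcal/mol gives 19.8 kcal/mol, while the conductor-like model of acetonitrile gives 19.9 kcal/mol, a distance of 0.1 kcal/mol, inside the margin; with nothing added the gap would be 1.4 kcal/mol.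

How often such an estimate holds was counted on some computed cases of the class; for further cases it may hold less often.

With the geometries unchanged, a better level, ωB97M-V/def2-TZVP, gives this step a gas-phase barrier of 28.7 kcal/mol.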